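`C[C:7](=[CH:2][CH-:1][N+:8](c1ccc([N+](=O)[O-])cc1)=[CH2:5])[CH3:4]>>C[C:7](/[CH:2]=[CH:1]\[N:8](c1ccc([N+](=O)[O-])cc1)[CH3:5])=[CH2:4]`

`C[C:7](=[CH:2][CH-:1][N+:8](c1cccc(C#N)c1)=[CH2:5])[CH3:4]>>C[C:7](/[CH:2]=[CH:1]\[N:8](c1cccc(C#N)c1)[CH3:5])=[CH2:4]`

The pair shown is made of two reactions of a single class: each time, from left to right as drawn, a [1,6] shift of hydrogen from a methyl group, cis to the dipole on the far carbon of the vinyl group, to the methylene end of a vinyl azomethine ylide, giving an N-methyl-1-aminodiene.

The single change between the two structures is the aryl group on N8: a 4-nitrophenyl ring in the 4-nitrophenyl member, a 3-cyanophenyl ring in the 3-cyanophenyl member. On the left-hand side of each reaction stands a vinyl azomethine ylide. N8 carries a formal positive charge and a double bond to the methylene carbon C5, while C1, bonded to N8, carries a formal negative charge. C1 is joined to C2, C2 is joined by a double bond to C7, and C7 bears the methyl carbon C4, which holds H4. On the right-hand side stands an amine: N8 bears a methyl group, C5, and a diene chain that runs through C1, C2 and C7 to the methylene end C4. The new bond H4-C5 forms, and H4-C4 breaks. C4-C7 rises to a double bond, as does C2-C1. C7-C2 drops to a single bond, as does N8-C5. The formal charges on N8 and C1 are gone from the right-hand side. On both sides of both reactions the aryl ring stands directly on N8, an atom whose bond to C5 changes. The nitro group sits para to the ring carbon bonded to N8, the cyano group meta to it, so each lies out on the ring, beyond N8.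

A difference of 1.0 kcal/mol or less is too close to call; above that, the lower reaction energy is the more negative or less positive one; one definition serves both members: right-hand side less left-hand side, taken between the reactant and the product, each at its lowest located minimum; only the medium changes; the reaction energies stay electronic and at B3LYP-D3(BJ)/def2-SVP; the four numbers rest on the structures optimised in the gas phase.

In the gas phase the 4-nitrophenyl member shows a reaction energy of -28.4 kcal/mol, the 3-cyanophenyl member one of -26.1 kcal/mol; the difference comes to 2.3 kcal/mol, and the lower value belongs to the 4-nitrophenyl member.

The reaction energies in a conductor-like polarizable continuum model of toluene are -29.0 kcal/mol (the 4-nitrophenyl member) and -26.1 kcal/mol (the 3-cyanophenyl member); the 4-nitrophenyl member's reaction energy is the lower of the two, by 2.9 kcal/mol.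

Run the 3-cyanophenyl member's reaction forwards and the 4-nitrophenyl member's backwards, on paper: the energy of that exchange is the 3-cyanophenyl member's reaction energy less the 4-nitrophenyl member's.

As the medium changes, the 4-nitrophenyl member's reaction energy shifts by -0.6 kcal/mol, the 3-cyanophenyl member's by 0.0 kcal/mol; the difference reads +2.3 kcal/mol in the gas phase and +2.9 kcal/mol in the conductor-like model of toluene and so changes by 0.6 kcal/mol.

In this class, where 58 pairs of 63 reactions are counted, this change of medium shifts a reaction energy by 0.4 kcal/mol and the difference within a pair by 0.7 kcal/mol, median sizes; in eight pairs out of ten the difference changes by at most 1.0 kcal/mol; of 51 pairs with a lower member in the gas phase, that member is still the lower in the conductor-like model of toluene in 51, the other one in none, and the call is too close in none; the pairs counted for the class include this pair.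

In the case of one more pair from this class, estimate the difference in the conductor-like model of toluene by the one in the gas phase; eight times out of ten the two lie within 1.0 kcal/mol; the ranking is kept in 51 of 51 ranked pairs; in this class one reaction energy alone shifts no more than a difference changes: 0.4 kcal/mol against 0.7 kcal/mol in the median; the 1.0 kcal/mol reflects how the differences scatter, not how accurate the continuum model is.

In this pair the difference changes by 0.6 kcal/mol, within the rule's 1.0 kcal/mol; the ranking is the same both times: the 4-nitrophenyl member lies lower in the gas phase and in the conductor-like model of toluene.

How often such an estimate holds was counted on some computed cases of the class; for further cases it may hold less often.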